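Which groups sit at the reacting atoms of `c1ccc([C:4]#[N+:2][S-:5])cc1.COC(OC)[C:7]#[CH:6]>>COC(OC)[c:7]1[c:4](-c2ccccc2)[n:2][s:5][cH:6]1`? C4, the carbon of the dipole, carries the phenyl group and is triply bonded to N2. N2 bears a formal positive charge, and S5, at the end of the chain, bears a formal negative charge. The alkyne has a hydrogen on C6 and, on C7, an acetal group with two methoxy groups on one carbon. C4-C7 forms and S5-C6 forms, and the phenyl and acetal groups stand on neighbouring ring carbons of the product. The drawn product has a five-membered ring.

As drawn, from left to right, this step is a 1,3-dipolar cycloaddition of a nitrile sulfide to an alkyne.

What would one expect from these structures? The forecaster reasoned that nitrile sulfides were weakly bound and highly reactive dipoles. It thought the phenyl group on C4 would slightly lower that reactivity. The forecaster judged the acetal-bearing alkyne a reasonable partner. Bending the linear dipole should cost some energy, so some barrier should remain. The forecaster reasoned that turning the fragile dipole and the triple bond into an aromatic ring should release energy in a strongly downhill step. The forecaster assumed the weak sulfur-carbon bond would temper that gain.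

How high is the saddle point? To fix the terms, unless the sentence names something else, read every energy as electronic energy at ωB97M-V/def2-TZVP on geometries from B3LYP-D3(BJ)/def2-SVP in the gas phase and every barrier as measured from the separated molecules. The calculation places the step at a barrier of 8.3 kcal/mol above the separated molecules, in electronic energy at ωB97M-V/def2-TZVP//B3LYP-D3(BJ)/def2-SVP in the gas phase. On the height itself, the blind forecast of 9.0 kcal/mol for the barrier in electronic energy above the separated molecules at ωB97M-V/def2-TZVP//B3LYP-D3(BJ)/def2-SVP in the gas phase proved 0.7 kcal/mol too high, which counts as a hit.

What does the same saddle point cost in other kinds of energy? The vibrational zero point brings a barrier of 8.9 kcal/mol above the separated molecules, in electronic energy with zero-point energy at ωB97M-V/def2-TZVP//B3LYP-D3(BJ)/def2-SVP in the gas phase. Enthalpy places it at a barrier of 8.7 kcal/mol above the separated molecules, in enthalpy at ωB97M-V/def2-TZVP//B3LYP-D3(BJ)/def2-SVP in the gas phase. Next comes a barrier of 21.6 kcal/mol above the separated molecules, in free energy (harmonic, 1 atm) at ωB97M-V/def2-TZVP//B3LYP-D3(BJ)/def2-SVP in the gas phase. At B3LYP-D3(BJ)/def2-SVP in the gas phase, free energy (harmonic, 1 atm) in place of electronic energy raises the barrier, counted from the separated molecules, by 13.3 kcal/mol. A separate treatment of the low modes brings a barrier of 22.6 kcal/mol above the separated molecules, in free energy (low modes after Grimme, 1 atm) at ωB97M-V/def2-TZVP//B3LYP-D3(BJ)/def2-SVP in the gas phase.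

Which standard state applies? The standard state of a free energy names the reference concentration of every dissolved species, the amount per volume at which its free energy is quoted. The harmonic treatment then stands at a barrier of 19.7 kcal/mol above the separated molecules, in free energy (harmonic, 1 M) at ωB97M-V/def2-TZVP//B3LYP-D3(BJ)/def2-SVP in the gas phase. The low-mode treatment stands at a barrier of 20.7 kcal/mol above the separated molecules, in free energy (low modes after Grimme, 1 M) at ωB97M-V/def2-TZVP//B3LYP-D3(BJ)/def2-SVP in the gas phase.

From where is the climb counted? So far every barrier has stood above the separated molecules. The two partners also meet in a complex at the reactant end of the path. Counted from there, the saddle point stands at a barrier of 15.7 kcal/mol above the complex of the two partners, in electronic energy at ωB97M-V/def2-TZVP//B3LYP-D3(BJ)/def2-SVP in the gas phase. In the final kind of free energy, the same start gives a barrier of 16.8 kcal/mol above the complex of the two partners, in free energy (low modes after Grimme, 1 M) at ωB97M-V/def2-TZVP//B3LYP-D3(BJ)/def2-SVP in the gas phase.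

Where does the step lead? The two sides show a reaction energy of -88.6 kcal/mol between the separate, relaxed molecules of the two sides, in electronic energy at ωB97M-V/def2-TZVP//B3LYP-D3(BJ)/def2-SVP in the gas phase. The blind forecast of -62.0 kcal/mol for the reaction energy in electronic energy between the separate, relaxed molecules of the two sides at ωB97M-V/def2-TZVP//B3LYP-D3(BJ)/def2-SVP in the gas phase proved 26.6 kcal/mol too high. The path closes on a reaction energy of -79.5 kcal/mol between the minima at the two ends of the path, in electronic energy at ωB97M-V/def2-TZVP//B3LYP-D3(BJ)/def2-SVP in the gas phase. The same path carries a reaction energy of -71.3 kcal/mol between the minima at the two ends of the path, in electronic energy at B3LYP-D3(BJ)/def2-SVP in the gas phase.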